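`Clc1ccc([N:2]=[N+:6]=[N-:8])cc1.C[C:4](C)=[CH:3][N+](=O)[O-]`

On the alkene, C3 carries a nitro group and one hydrogen, and C4 carries two methyl groups. On the azide, N2 carries the chlorophenyl ring, N6 stands in the middle of the chain of three nitrogens, and N8 is its free end. The reaction as drawn is `Clc1ccc([N:2]=[N+:6]=[N-:8])cc1.C[C:4](C)=[CH:3][N+](=O)[O-]>>C[C:4]1(C)[N:8]=[N:6][N:2](c2ccc(Cl)cc2)[C@H:3]1[N+](=O)[O-]`.

As drawn, from left to right, this step is a 1,3-dipolar cycloaddition of an azide to an alkene.

Two bonds form, N2-C3 and N8-C4. The nitrogen with the ring joins the carbon with the nitro group, and the free end of the azide joins the carbon with the two methyl groups. C3-C4 drops to a single bond, and N2-N6 drops to a single bond. The product as drawn contains a five-membered ring of three nitrogens and two carbons. In it, the nitro group and the two methyl groups stand on neighbouring carbons, and the chlorophenyl ring stays on the nitrogen next to the carbon with the nitro group.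

The drawing leaves open the height of the barrier, the place of the transition state and the energy between the two ends. What follows is electronic energy at B3LYP-D3(BJ)/def2-SVP in the gas phase, with each barrier counted from the complex of the two partners, wherever nothing else is named. Charges are IAO charges and bond orders are Wiberg bond orders in the IAO basis.

What do N2-C3 and N8-C4 measure near the start of the stretch in which the bonds change? 2% of the way along the stretch of the path in which the bonds change, the electronic energy at B3LYP-D3(BJ)/def2-SVP in the gas phase lies 11.0 kcal/mol above the complex of the two partners; N2-C3 measures 2.53 Å (bond order 0.05), N8-C4 measures 2.49 Å (0.07).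

The next atoms to watch are the same four: N2, C3, N8 and C4. Where on the path does the transition state lie? The transition state comes at 43% of the stretch of the path in which the bonds change.

What do N2-C3 and N8-C4 measure there? 43% of the way along the stretch of the path in which the bonds change, the electronic energy at B3LYP-D3(BJ)/def2-SVP in the gas phase lies 22.0 kcal/mol above the complex of the two partners; N2-C3 measures 2.16 Å (bond order 0.32), N8-C4 measures 2.00 Å (0.43).

How far have the two forming bonds come by that point, in bond order? The two forming bonds have made 38% of their change in bond order at the transition state, on average: by that measure (under 40% early, over 60% late) it is early; where it lies on the way, in per cent of the stretch, is another measure.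

How high is the barrier? The climb comes out as a barrier of 22.0 kcal/mol above the complex of the two partners, in electronic energy at B3LYP-D3(BJ)/def2-SVP in the gas phase. Beside it stands a barrier of 25.7 kcal/mol above the complex of the two partners, in electronic energy at ωB97M-V/def2-TZVP//B3LYP-D3(BJ)/def2-SVP in the gas phase. The path has a single stage.

The four atoms N2, C3, N8 and C4 stay in view. What do N2-C3 and N8-C4 measure towards the close of the stretch? 98% of the way along the stretch of the path in which the bonds change, the electronic energy at B3LYP-D3(BJ)/def2-SVP in the gas phase lies 6.4 kcal/mol below the complex of the two partners; N2-C3 measures 1.54 Å (bond order 0.92), N8-C4 measures 1.51 Å (0.94).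

At 98% of that stretch the path is not yet at its end: the energy there lies 14.4 kcal/mol above the minimum at the product end of the path. The calculation arrives at a -20.8 kcal/mol reaction energy between the minima at the two ends of the path, in electronic energy at B3LYP-D3(BJ)/def2-SVP in the gas phase.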